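`C[C:3]#[N+:7][O-:8].O=C1C=CC(=O)[CH:5]=[C:2]1Cl>>C[C:3]1=[N:7][O:8][C@H:5]2C(=O)C=CC(=O)[C@@:2]12Cl`

`C[C:3]#[N+:7][O-:8].CC(=O)[C:2]1=[CH:5]C(=O)C=CC1=O>>CC(=O)[C@:2]12C(=O)C=CC(=O)[C@H:5]1[O:8][N:7]=[C:3]2C`

Each of the two reactions drawn here, read from left to right, is a 1,3-dipolar cycloaddition of a nitrile oxide to an alkene.

What stays the same in both reactions is the nitrile oxide `C[C:3]#[N+:7][O-:8]`, which is acetonitrile oxide: a methyl group sits on C3, C3 is triple-bonded to N7, and N7 is bonded to O8. N7 carries a formal plus charge and O8 a formal minus charge. The partner is also a quinone in both cases, a six-membered ring with two ketone carbonyl groups opposite each other and two ring double bonds. One of those double bonds reacts, C2-C5. The other ring double bond and both ketones stay as they are.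

The chloro member has a chlorine atom on C2. The acetyl member has an acetyl group there, attached through its carbonyl carbon. That is the one change between the two, and it sits directly on a reacting atom: C2 is the carbon at which the new bond C3-C2 forms. C5 carries a hydrogen in both.

Two bonds form, C3-C2 and O8-C5. C2-C5 drops to a single bond, and C3-N7, drawn triple in the nitrile oxide, is drawn double in the product. The formal charges are gone from N7 and O8.

Both products are bicyclic. C3, N7, O8, C5 and C2 make a new five-membered ring, fused to the six-membered ring along C2-C5. In the product, C2 has four neighbours: C3, C5, a ring carbonyl carbon and the chlorine atom or acetyl carbon. C5 keeps its hydrogen and is now bonded to O8.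

Gaps of 1.0 kcal/mol or less are left uncalled; the geometries come from B3LYP-D3(BJ)/def2-SVP for both levels; electronic energy and the gas phase hold for every barrier here; for either member a barrier is the height above the separated molecules.

At B3LYP-D3(BJ)/def2-SVP one finds a barrier of 5.8 kcal/mol for the chloro member and of 2.0 kcal/mol for the acetyl member; the acetyl member's is the lower by 3.8 kcal/mol.

For the chloro member the barrier at B3LYP-D3(BJ)/def2-TZVP is 9.7 kcal/mol, for the acetyl member it is 5.1 kcal/mol, a gap of 4.6 kcal/mol with the acetyl member as the lower.

With the change of level the chloro member's barrier moves by +3.9 kcal/mol and the acetyl member's by +3.1 kcal/mol; the acetyl member's barrier less the chloro member's makes a gap of -3.8 kcal/mol before the change and of -4.6 kcal/mol after, a move of 0.8 kcal/mol.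

For the 781 pairs counted in this class, which 884 reactions make up, a barrier's move has a median size of 2.8 kcal/mol, a gap's move one of 0.3 kcal/mol, and eight of ten gaps move by no more than 0.7 kcal/mol; among the 445 pairs with a called gap at B3LYP-D3(BJ)/def2-SVP the order is the same at B3LYP-D3(BJ)/def2-TZVP for 378, the other way round for none and too close to call for 67; the count holds this pair too.

For a further pair of this class, what the gap is at B3LYP-D3(BJ)/def2-SVP serves as the estimate at B3LYP-D3(BJ)/def2-TZVP, and 0.7 kcal/mol is what eight of ten keep within; a single barrier is another matter: its median move, 2.8 kcal/mol, is at least twice the gap's, 0.3 kcal/mol; how true either level is lies outside these numbers.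

This pair's own move of the gap, 0.8 kcal/mol, lies beyond the 0.7 kcal/mol of eight in ten; and the order stands: the lower barrier is the acetyl member's at B3LYP-D3(BJ)/def2-SVP and at B3LYP-D3(BJ)/def2-TZVP.

How often such an estimate holds was counted on some computed cases of the class; for further cases it may hold less often.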